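In the reactant `COC[C:1](/[CH:8]=[N:4]/C)=[C:9](\C)[CH3:7]`, C1 carries a methoxymethyl group and the imine carbon C8, and it is double-bonded to C9. C9 bears two methyl groups, and one of these is C7, the carbon that holds H7. The imine nitrogen N4 carries a methyl group of its own. The step as drawn is `COC[C:1](/[CH:8]=[N:4]/C)=[C:9](\C)[CH3:7]>>COC/[C:1](=[CH:8]/[NH:4]C)[C:9](C)=[CH2:7]`. H7-N4 forms and H7-C7 breaks. C7-C9 rises to a double bond and C1-C8 rises to a double bond. C9-C1 drops to a single bond and C8-N4 drops to a single bond. The step drawn here, read from left to right, is a [1,5] sigmatropic shift of hydrogen from a methyl group, cis to the imine carbon and facing the lone pair of nitrogen, to the nitrogen of a 1-azadiene, giving a dienamine.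

From the structures one would expect the two double bonds to move by one position, with H7 passing from C7 to N4. The forecaster reasoned that a shift of this kind would run in one stage through a single cyclic transition state. It reasoned that H7-C7 would break and H7-N4 would form together. The forecaster judged the conjugated dienamine roughly as stable as the conjugated imine, so it expected a step close to thermoneutral and a transition state near the middle of the path. The forecaster argued that sharing a hydrogen between two centres should be costly. A nitrogen terminus should ease that cost only modestly in the forecaster's view.

What follows is electronic energy at B3LYP-D3(BJ)/def2-SVP in the gas phase, with each barrier counted from the minimum at the reactant end of the path, wherever nothing else is named. Bond orders are Wiberg bond orders in the IAO basis and charges are IAO charges. The atom to watch along the path is H7, with its distances to N4 and C7. Once 5% of the stretch of the path in which the bonds change lies behind, the electronic energy at B3LYP-D3(BJ)/def2-SVP in the gas phase has come to 9.5 kcal/mol above the minimum at the reactant end of the path; H7-N4 measures 1.92 Å (bond order 0.06), H7-C7 measures 1.10 Å (0.88).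

Where does the transition state lie? The transition state lies at 48% of the stretch of the path in which the bonds change. For this saddle point the calculation gives a barrier of 27.9 kcal/mol at ωB97M-V/def2-TZVP//B3LYP-D3(BJ)/def2-SVP in the gas phase, in electronic energy, above the minimum at the reactant end of the path. The path itself has a barrier of 23.8 kcal/mol at B3LYP-D3(BJ)/def2-SVP in the gas phase, in electronic energy, above the minimum at the reactant end of the path. The blind forecast of 32.0 kcal/mol for the barrier in electronic energy above the minimum at the reactant end of the path at B3LYP-D3(BJ)/def2-SVP in the gas phase turned out 8.2 kcal/mol too high. Its position along the reaction: the blind forecast that the transition state would be central holds: at the transition state the two forming and breaking bonds stand, on average, at 51% of their change in bond order; under 40% counts as early and over 60% as late, so it is central; the per cent of the stretch measures something else, the place on the way. The blind forecast that the path would run in one stage holds: the path runs in one stage.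

How do H7-C7 and H7-N4 stand at the transition state? H7-C7 and H7-N4 are about equally far along at the transition state. As to the sequence of these two bonds, the blind forecast that the two bonds would change together along the path is left without a verdict here.

H7 is the atom to read once more. Once 75% of the stretch of the path in which the bonds change lies behind, the electronic energy at B3LYP-D3(BJ)/def2-SVP in the gas phase has come to 12.2 kcal/mol above the minimum at the reactant end of the path; H7-N4 measures 1.04 Å (bond order 0.78), H7-C7 measures 1.76 Å (0.10). The path goes on beyond the point at 75% of that stretch: the energy there is still 12.1 kcal/mol above the minimum at the product end of the path. The step has a reaction energy of 0.1 kcal/mol at B3LYP-D3(BJ)/def2-SVP in the gas phase, in electronic energy, between the minima at the two ends of the path.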